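Student: How high is the barrier when `O=C(O)C=C(O)O` splits into `C#CO` and `O=C(O)O`, and what did a forecast made from the structures alone say about it?

Tutor: Begin with what the forecaster could see. It had the drawn structures, the list of bonds that change, the method and the medium. It had no energy, no distance and no bond order from the calculation.

The structures themselves tell a good deal. The labelled reaction is `O=[C:4](O)[CH:9]=[C:8](O)[OH:1]>>O[C:8]#[CH:9].O=[C:4](O)[OH:1]`. C4 is the carbon of the carboxyl group. It is bonded to C9, and C9 is joined by a double bond to C8, which bears two hydroxyl groups. O1 is the oxygen of one of these hydroxyl groups. For the two products to appear, C4-O1 forms, C4-C9 breaks and C8-O1 breaks. The bond between C8 and C9, drawn double in the reactant, is drawn triple in the product. The four reacting atoms C4, C9, C8 and O1 make up a ring of four atoms at the transition state.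

Now the forecast. The forecaster reasoned that a cyclic exchange of bonds through four centres is electronically disfavoured. It reasoned that the lone pairs on O1 could reach the carboxyl carbon, and that this would bring the barrier down from what a pure hydrocarbon analogue would demand. It still expected a polarized ring that would be costly to reach, so it expected the barrier to stay high. The forecaster judged that the developing triple bond would gain no strong stabilization, so it expected the transition state to sit midway along the path. For the geometry it expected both the breaking carbon-carbon bond and the forming carbon-oxygen bond to be stretched well beyond ordinary bond lengths. It expected the forming bond to be slightly the longer of the two, because it thought that the attack of oxygen would trail the release of the carbon-carbon bond.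

Then the calculation, geometry to begin with. The saddle point shows 1.53 Å for C4-O1 and 1.68 Å for C4-C9 and 2.10 Å for C8-O1 at the transition state. For reference, the path starts with a C4-C9 distance of 1.43 Å at the reactant end of the path and a C8-O1 distance of 1.31 Å, and it finishes with a C4-O1 distance of 1.33 Å at the product end of the path.

How far has each bond gone? A convention is needed here: bond orders are Wiberg bond orders in the IAO basis and charges are IAO charges, at B3LYP-D3(BJ)/def2-SVP. By that measure C4-O1 has made 64% of its change in bond order at the transition state, and C4-C9 has made 45% of its change in bond order. For the third bond, C8-O1 has made 82% of its change in bond order. Between the two bonds at C4, C4-O1 is further along than C4-C9 at the transition state. The guess that the attack of oxygen would trail, leaving the forming bond the longer of the two, does not hold. Over the whole ring, on average the three forming and breaking bonds stand at 64% of their change in bond order at the transition state.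

Now the energies, and again a convention comes before them: barriers are counted from the minimum at the reactant end of the path; unless something else is named they are given in electronic energy, in the gas phase, at M06-2X/def2-TZVP//B3LYP-D3(BJ)/def2-SVP. The calculation gives a 111.3 kcal/mol barrier in electronic energy above the minimum at the reactant end of the path at M06-2X/def2-TZVP//B3LYP-D3(BJ)/def2-SVP in the gas phase. For the whole step it gives a reaction energy of 53.3 kcal/mol in electronic energy between the minima at the two ends of the path at M06-2X/def2-TZVP//B3LYP-D3(BJ)/def2-SVP in the gas phase.

That leaves the verdicts, guess by guess. On the height of the climb, the blind forecast of 53.0 kcal/mol for the barrier in electronic energy above the minimum at the reactant end of the path at M06-2X/def2-TZVP//B3LYP-D3(BJ)/def2-SVP in the gas phase came out 58.3 kcal/mol too low. On the place of the saddle point along the path, the blind forecast that the transition state would be central does not hold: the transition state is late. On the new bond from oxygen to the carboxyl carbon, the blind forecast of 1.98 Å for C4-O1 at the transition state came out 0.45 Å too long. On the carbon-carbon bond that is given up, the forecast of 1.92 Å for C4-C9 came out 0.24 Å too long.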